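In the reaction `COC[C@@H](C)[CH:2]=[O+:9][BH-:5](C)C>>COC[C@@H](C)[CH2:2][O:9][B:5](C)C`, H5-C2 forms and B5-H5 breaks. The step drawn here, read from left to right, is a hydride shift from boron to carbon in the Lewis adduct of a borane and a carbonyl compound. The reactant `COC[C@@H](C)[CH:2]=[O+:9][BH-:5](C)C` is an aldehyde bound through its oxygen, O9, to a dimethylborane unit. C2 is the aldehyde carbon: it carries one hydrogen, is drawn double-bonded to O9, and is joined to a stereocentre that bears a methyl group and a methoxymethyl group. B5 is four-coordinate, with two methyl groups, O9 and the hydride H5 as its neighbours; the drawing places a formal negative charge on B5 and a formal positive charge on O9. In the step, C2-O9 drops to a single bond. The product `COC[C@@H](C)[CH2:2][O:9][B:5](C)C` is an alkoxydimethylborane, neutral at every atom as drawn. Its C2 is a methylene carbon bearing the former H5 and the original aldehyde hydrogen, and its B5 is three-coordinate, with two methyl groups and O9 as neighbours. The level is B3LYP-D3(BJ)/def2-SVP throughout, and the kind of energy is electronic; as its zero a barrier has the reactant at its lowest located minimum; the structures are the gas-phase ones throughout, and a solvent model is laid on them in single-point calculations. In the gas phase this step's barrier is 11.9 kcal/mol; in a conductor-like polarizable continuum model of acetonitrile it is 14.6 kcal/mol; the shift with the change of medium is +2.7 kcal/mol. With 257 steps of this class counted, the median of the shifts is +2.8 kcal/mol, and +2.0 kcal/mol to +3.4 kcal/mol is the span of eight in ten; this step, itself counted, lies within that span. With a further step of the class in view, the estimate of the barrier in the conductor-like model of acetonitrile is the value in the gas phase plus 2.8 kcal/mol, the margin being 0.8 kcal/mol, the span's greatest distance from the median; such a margin leaves the continuum model's own error aside. With this step's own numbers the rule reads 11.9 kcal/mol plus 2.8 kcal/mol, or 14.7 kcal/mol; the calculation in the conductor-like model of acetonitrile gives 14.6 kcal/mol; the gap, 0.1 kcal/mol, lies inside the margin; with nothing added the gap would be 2.7 kcal/mol.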